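`[CH2:1]=[N+:5]=[N-:3].C[C:7]([N+](=O)[O-])=[CH2:9]>>C[C:7]1([N+](=O)[O-])[CH2:1][N:5]=[N:3][CH2:9]1`

`[CH2:1]=[N+:5]=[N-:3].C[C:7](C=O)=[CH2:9]>>C[C:7]1(C=O)[CH2:1][N:5]=[N:3][CH2:9]1`

Each of the two reactions drawn here, read from left to right, is a 1,3-dipolar cycloaddition of a diazo compound to an alkene.

The single change: the nitro member carries a nitro group on C7, and the formyl member carries a formyl group there. That group stands directly on a reacting atom: C7 gains a new bond in both members. Diazomethane is the dipole in both, a chain of C1, N5 and N3, with N5 formally positive and N3 formally negative. The alkene has its double bond between C7 and C9; C9 is a bare methylene end, and C7 also bears a methyl group. Two bonds form, the same pair in both members: C1-C7 and N3-C9. Nothing is drawn as breaking outright. C1-N5 drops to a single bond, and C7-C9 drops to a single bond. Each product is a neutral pyrazoline, a five-membered ring of C1, N5, N3, C9 and C7, with a double bond between the two nitrogens. Its C7 bears the methyl group and the varied group.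

The kind of energy and the level stay the same throughout: electronic energy, at B3LYP-D3(BJ)/def2-SVP; a barrier means, for both members, the height above the separated molecules; both media use one set of geometries, optimised in the gas phase; gaps of 1.0 kcal/mol or less are left uncalled.

The nitro member comes to a barrier of 9.6 kcal/mol in the gas phase, the formyl member to one of 11.8 kcal/mol; between the two lies a gap of 2.2 kcal/mol, the nitro member being the lower.

In a conductor-like polarizable continuum model of acetonitrile, the nitro member has a barrier of 9.7 kcal/mol and the formyl member one of 11.5 kcal/mol; the gap is 1.8 kcal/mol, and the lower barrier is the nitro member's.

The change from the gas phase to the conductor-like model of acetonitrile moves the nitro member's barrier by +0.1 kcal/mol and the formyl member's by -0.3 kcal/mol; the gap, the formyl member's barrier less the nitro member's, goes from +2.2 kcal/mol to +1.8 kcal/mol: a move of 0.4 kcal/mol.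

Taking the counted pairs of the class together, 122 pairs of 141 reactions, the median size of a barrier's move is 0.8 kcal/mol, that of a gap's move 0.5 kcal/mol; 1.1 kcal/mol or less is the move of eight gaps in ten; where the gap is called in the gas phase, in 101 pairs, the order holds in the conductor-like model of acetonitrile in 96, turns in none and is too close to call in 5; this pair is one of those counted.

With a further pair of the class in view, the estimate of the gap in the conductor-like model of acetonitrile is the gap in the gas phase, to within 1.1 kcal/mol in eight cases of ten; the barriers themselves move somewhat further: 0.8 kcal/mol in the median against 0.5 kcal/mol, less than twice as far; none of these numbers says how accurate the continuum model is.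

Here the gap moves by 0.4 kcal/mol, which is within the allowance of 1.1 kcal/mol; and the order stands: the lower barrier is the nitro member's in the gas phase and in the conductor-like model of acetonitrile.

How often such an estimate holds was counted on some computed cases of the class; for further cases it may hold less often.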